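Bonds to make and break in `O=[C:6]=[CH:3]C(F)(F)F.C1CO[CH:2]=[CH:7]C1>>O=[C:6]1[C@H:3](C(F)(F)F)[C@@H:2]2OCCC[C@H:7]12`: C3-C2 and C6-C7 form, and nothing breaks outright. The step drawn here, read from left to right, is a [2+2] cycloaddition of a ketene with an alkene to a cyclobutanone. The ketene is `O=[C:6]=[CH:3]C(F)(F)F`: C6 is the carbon double-bonded to both oxygen and C3, and C3 carries one hydrogen and the trifluoromethyl group. The alkene is `[CH:7]1=[CH:2]OCCC1`, a six-membered ring made of one oxygen, three methylene carbons and the two carbons of the double bond C7-C2. C2 bears the ring oxygen and one hydrogen; C7 bears one hydrogen and a ring methylene. On the ketene side, C3-C6 drops to a single bond. On the alkene side, C7-C2 drops to a single bond. New in `O=[C:6]1[C@H:7]2CCCO[C@H:2]2[C@H:3]1C(F)(F)F` is a four-membered carbon ring, C6, C3, C2 and C7, fused to the oxygen ring along C7-C2. C6 is now a ring carbonyl carbon, and the trifluoromethyl group stands on C3, next to the oxygen-bearing C2. The drawing fixes the configuration at C3, C2 and C7. Geometries from B3LYP-D3(BJ)/def2-SVP; on them electronic energies in the gas phase, barriers from the separated molecules. This step's barrier reads 8.1 kcal/mol at B3LYP-D3(BJ)/def2-SVP and 12.1 kcal/mol at B3LYP-D3(BJ)/def2-TZVP, a move by +4.0 kcal/mol. The 76 steps of its class computed alike show +2.8 kcal/mol in the median for that change, eight of ten between +2.0 kcal/mol and +4.0 kcal/mol: this step lies at the upper edge of that span. The barrier at B3LYP-D3(BJ)/def2-TZVP of a next step computed alike is estimated by its barrier at B3LYP-D3(BJ)/def2-SVP with the class's median added, give or take 1.2 kcal/mol: the sum lay that near in eight of ten or more of the steps counted. This step's own barriers, 8.1 kcal/mol at B3LYP-D3(BJ)/def2-SVP and 12.1 kcal/mol at B3LYP-D3(BJ)/def2-TZVP, differ by 4.0 kcal/mol; with the median added the sum reads 10.9 kcal/mol and misses by 1.2 kcal/mol: within the allowance. This step belongs to the 76 steps counted.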